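How high is the barrier of this step, and how far does that number differ from one level of theory to the next?

Start with the ring of atoms in which the bonds change: at the saddle point of `C=[C:7]([O:5]O)[NH:8][C:6](=O)O>>O=[C:6](O)[O:5]O.C=[C:7]=[NH:8]`, the reacting atoms O5, C6, N8 and C7 form a ring of four atoms. Now read the reactant. C7 carries a methylene end, N8 and O5, and O5 carries a further oxygen with its hydrogen. N8 is joined to C6, which bears a carbonyl oxygen and a hydroxyl group. To reach the products, C6-O5 forms as a new bond, and both N8-C6 and C7-O5 break. N8-C7 rises to a double bond. The step therefore splits one molecule into `O=C(O)OO` and `C=C=N`.

The saddle point and the minima on both sides were optimised at B3LYP-D3(BJ)/def2-SVP in the gas phase. Every other level here is a single-point energy on those same structures. So two questions are open. How high is the barrier, and what is the energy of the products relative to the reactant? And how far do those numbers differ between levels?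

What follows is electronic energy at B3LYP-D3(BJ)/def2-SVP in the gas phase wherever nothing else is named, with each barrier counted from the minimum at the reactant end of the path. On this path the calculation gives a barrier in electronic energy above the minimum at the reactant end of the path at B3LYP-D3(BJ)/def2-SVP in the gas phase that comes to 67.0 kcal/mol. The two ends of the path are separated by a reaction energy of 14.2 kcal/mol in electronic energy between the minima at the two ends of the path at B3LYP-D3(BJ)/def2-SVP in the gas phase.

The next level keeps the basis set and leaves out the dispersion term. Here the saddle point stands at a barrier in electronic energy above the minimum at the reactant end of the path at B3LYP/def2-SVP//B3LYP-D3(BJ)/def2-SVP in the gas phase that comes to 67.1 kcal/mol. For the two ends, the calculation has a reaction energy of 12.3 kcal/mol in electronic energy between the minima at the two ends of the path at B3LYP/def2-SVP//B3LYP-D3(BJ)/def2-SVP in the gas phase. At B3LYP-D3(BJ)/def2-SVP, in electronic energy, the D3(BJ) dispersion term moves the barrier, counted from the minimum at the reactant end of the path, by 0.1 kcal/mol, which counts as about the same.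

Two further levels change both the method and the basis set. Take the first of them. The step now has a barrier in electronic energy above the minimum at the reactant end of the path at M06-2X/def2-TZVP//B3LYP-D3(BJ)/def2-SVP in the gas phase that comes to 68.5 kcal/mol. Its two ends come out with a reaction energy of 12.0 kcal/mol in electronic energy between the minima at the two ends of the path at M06-2X/def2-TZVP//B3LYP-D3(BJ)/def2-SVP in the gas phase. In electronic energy in the gas phase, the change from B3LYP-D3(BJ)/def2-SVP to M06-2X/def2-TZVP//B3LYP-D3(BJ)/def2-SVP raises the barrier, counted from the minimum at the reactant end of the path, by 1.5 kcal/mol.

What of the last level? Its single points yield a barrier in electronic energy above the minimum at the reactant end of the path at ωB97M-V/def2-TZVP//B3LYP-D3(BJ)/def2-SVP in the gas phase that comes to 65.8 kcal/mol. They also yield a reaction energy of 11.2 kcal/mol in electronic energy between the minima at the two ends of the path at ωB97M-V/def2-TZVP//B3LYP-D3(BJ)/def2-SVP in the gas phase. In electronic energy in the gas phase, the change from B3LYP-D3(BJ)/def2-SVP to ωB97M-V/def2-TZVP//B3LYP-D3(BJ)/def2-SVP lowers the barrier, counted from the minimum at the reactant end of the path, by 1.2 kcal/mol.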